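`C[c:4]1[cH:6][n:8][cH:1][n:3]1O`

On the five-membered ring of the reactant, an imidazole, a methyl group sits on C4 and a hydroxy group on the neighbouring nitrogen N3. C1 and C6 each carry one hydrogen, and N8 carries nothing beyond its two ring bonds. The reaction as drawn is `C[c:4]1[cH:6][n:8][cH:1][n:3]1O>>C/[C:4]([CH:6]1[N:8]=[CH:1]1)=[N:3]\O`. What changes in this step is this: a carbon-carbon bond forms, an aromatic carbon-nitrogen bond breaks, two aromatic carbon-nitrogen bonds become double bonds, an aromatic carbon-carbon bond becomes a single bond and an aromatic carbon-nitrogen bond becomes a single bond; the class of this step holds steps that start from one molecule, taken from two public data sets and computed anew, that share one pattern of such changes with it. Membership goes by the changing bonds and by which of them share an atom, not by what else the molecule bears; the largest member has 9 non-hydrogen atoms. In the reactant, C1 lies between the ring nitrogens N3 and N8, and C6 lies between C4 and N8. N3-C1 breaks, which opens the five-membered ring. C1-C6 forms, joining the two carbons on either side of N8. C4-C6 drops to a single bond, and C6-N8 drops to a single bond. N3-C4 rises to a double bond, and C1-N8 rises to a double bond. The product is an azirine, a three-membered ring of C1, C6 and N8 with its double bond between C1 and N8. C6 now bears one hydrogen and an oxime side chain, in which C4 bears the methyl group and N3 bears the hydroxy group. B3LYP-D3(BJ)/def2-SVP, gas phase, for energies, geometries and harmonic frequencies alike; in this class one molecule passes through the saddle point, and both barriers count from the minimum at the reactant end of the path. Vibrations keep half a quantum each even at absolute zero: the zero-point energy; its change on the way to the saddle point goes into the barrier. This step's barrier is 99.1 kcal/mol in electronic energy and 95.2 kcal/mol with zero-point energy: a correction of -3.9 kcal/mol. 51 of this class's steps give a median correction of -3.8 kcal/mol; their middle four fifths span -4.5 kcal/mol to -3.1 kcal/mol; the step told here lies inside that range. With 3.8 kcal/mol taken off, the electronic barrier met the barrier with zero-point energy within 0.7 kcal/mol in at least four of five counted steps; the same serves for a further step of the class. On this step the rule predicts 95.3 kcal/mol, the calculation finds 95.2 kcal/mol, 0.1 kcal/mol away, inside the margin.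

How often such an estimate holds was counted on some computed cases of the class; for further cases it may hold less often.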